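In the step `FC(F)(F)[C:1]#[N+:9][S-:4].C[CH:2]=[O:3]>>C[C@@H:2]1[S:4][N:9]=[C:1](C(F)(F)F)[O:3]1`, a trifluoromethyl group sits on C1, while a methyl group and a hydrogen sit on C2. As drawn, from left to right, this step is a 1,3-dipolar cycloaddition of a nitrile sulfide to a carbonyl group. The left side holds two molecules. In the nitrile sulfide `FC(F)(F)[C:1]#[N+:9][S-:4]`, C1 is triple-bonded to N9, which bears a formal positive charge, and N9 is bonded to S4, which bears a formal negative charge. Acetaldehyde, `C[CH:2]=[O:3]`, has C2 as its carbonyl carbon and O3 as its carbonyl oxygen. The right side holds one molecule, `C[C@H:2]1[O:3][C:1](C(F)(F)F)=[N:9][S:4]1`, a five-membered ring of two carbons, one oxygen, one sulfur and one nitrogen. Two bonds are new on the product side: C1-O3 joins the nitrile carbon to the carbonyl oxygen, and S4-C2 joins the sulfur to the carbonyl carbon. No pair of bonded atoms comes apart in the drawing. C1-N9 is triple in the nitrile sulfide and double in the product, and O3-C2 drops to a single bond. The formal charges on N9 and S4 are absent from the product. C2 carries four different groups in the product, namely methyl, hydrogen, O3 and S4, and is drawn with one configuration. Electronic energies in the gas phase are used throughout; both levels are run on one set of geometries, from B3LYP-D3(BJ)/def2-SVP; a reaction energy is the difference between the separate, relaxed molecules of the two sides. This step's reaction energy is -39.1 kcal/mol at B3LYP-D3(BJ)/def2-SVP and -48.4 kcal/mol at ωB97M-V/def2-TZVP: a shift of -9.3 kcal/mol. Among the 63 steps counted for this class, shifts run from -10.0 kcal/mol to -6.9 kcal/mol in eight cases of ten, with a median of -8.3 kcal/mol; this step is among those counted and lies inside that span. Given a further step of the class, take 8.3 kcal/mol off the value at B3LYP-D3(BJ)/def2-SVP, and the result estimates that step's reaction energy at ωB97M-V/def2-TZVP, with a margin of 1.7 kcal/mol, as far as that span reaches from the median; that margin is on the change of level alone. This step by the rule: -39.1 kcal/mol less 8.3 kcal/mol comes to -47.4 kcal/mol; the calculation at ωB97M-V/def2-TZVP has -48.4 kcal/mol; the two values lie 1.0 kcal/mol apart, inside the margin.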